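Notes to self on the imine plus ketoamide step. Start with what the drawings show. The imine `[H]/[N:7]=[CH:3]\C` has N7 double-bonded to C3; N7 carries a hydrogen, C3 carries a hydrogen and a methyl group. The partner `C[C:4](=O)[C:1](N)=O` has two carbonyl carbons joined directly: C4 is the ketone carbon with a methyl group on it, C1 is the amide carbon with the amino group on it. The product is `C[C:4](=O)[NH:7][C@@H:3](C)[C:1](N)=O`. In it the acetyl carbon C4 sits on N7, the amide carbon C1 sits on C3, and C3 has become a stereocentre with four different neighbours.

Bookkeeping of the bonds, read straight off the two sides. C4-N7 forms. C1-C3 forms. C1-C4 breaks. C3-N7 drops to a single bond. So the imine double bond is inserted between the two carbonyl carbons, and the reacting atoms C1, C4, N7 and C3 make up a ring of four atoms at the transition state.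

Questions to carry along the path. Where in the stretch of bond changes does the top of the energy curve sit? Do the two new bonds change together or one after the other? How high is the climb? And does the path pause anywhere on the way?

Conventions, so I do not mix things up when I reread this: by bond order is meant the Wiberg bond order in the IAO basis, by charge the IAO charge. Also, energies are given in electronic energy at B3LYP-D3(BJ)/def2-SVP in the gas phase, unless something else is named, and a barrier is counted from the complex of the two partners.

Now walk from the reactant end. The thing to look at near the start is the nitrogen end against the carbon end of the imine, each with its own carbonyl carbon, plus the link between the two carbonyl carbons. In the calculation, at 25% of the stretch of the path in which the bonds change the electronic energy at B3LYP-D3(BJ)/def2-SVP in the gas phase is 37.1 kcal/mol above the complex of the two partners, with C1-C3 at 2.52 Å (bond order 0.02), C4-N7 at 1.80 Å (0.43), C1-C4 at 1.75 Å (0.74).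

Next thing to locate is the top. According to the computed path, the transition state lies at 46% of the stretch of the path in which the bonds change. By the same measure, judged by how far the bond changes have come, the transition state is central. The height of that point comes out as a barrier of 53.6 kcal/mol in electronic energy above the complex of the two partners at B3LYP-D3(BJ)/def2-SVP in the gas phase. A single-point check on the same geometry yields a barrier of 57.5 kcal/mol in electronic energy above the complex of the two partners at ωB97M-V/def2-TZVP//B3LYP-D3(BJ)/def2-SVP in the gas phase.

What do the two new bonds look like relative to each other at the top? There, at the transition state, C1-C3 is less advanced than C4-N7. For the whole sequence, along the path C4-N7 changes before C1-C3. The crossing marks make this concrete: C4-N7 is half changed at 37% of the stretch of the path in which the bonds change, whereas C1-C3 is half changed at 57% of that stretch. On the question of a pause, the path runs in one stage.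

Last stop is the product end. Things to check there: the contact between the amide carbon and the new stereocentre, the amide-type link at nitrogen, and the distance between the two former neighbours C1 and C4. The optimised path shows that at 99% of the stretch of the path in which the bonds change the electronic energy at B3LYP-D3(BJ)/def2-SVP in the gas phase is 7.2 kcal/mol below the complex of the two partners, with C1-C3 at 1.63 Å (bond order 0.89), C4-N7 at 1.40 Å (1.08), C1-C4 at 2.58 Å (0.01).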